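What can be read off the drawing before any number is asked for? The reactant `C=C(N)[C:3](N)=[C:6]([NH2:7])[NH2:4]` has two amino groups on C6, namely N4 and N7. Its neighbour C3 carries one amino group of its own and a vinyl carbon that bears yet another amino group. The product `C=C(N)[C:3](N)([C-:6]=[NH2+:7])[NH2:4]` has two amino groups on C3, and C6 is drawn with a negative formal charge next to a positively charged N7. So the amino group N4 moves from one carbon to the next: C3-N4 forms and C6-N4 breaks. As drawn, C6-C3 drops to a single bond and C6-N7 rises to a double bond. At the transition state C3, C6 and N4 make a three-membered ring, and N7 stands outside it.

What would one expect from this alone? The forecaster reasoned that a charge-separated product should lie high above the neutral conjugated reactant. It reasoned that the transition state should therefore look like the product and come late. The forecaster pictured the nitrogen swinging over the carbon-carbon bond through a bridged arrangement. It expected the new bond to develop while the old bond was still largely intact, so that the forming bond would change earlier. The forecaster thought that no intermediate would lie on the way, so the path should run in one stage. It argued that the shift lacks a low-lying empty orbital and that the electrons of the double bond would have to end as a carbanion, so the barrier should be large.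

Before any of this can be tested, two conventions have to be known. On energies: energies are given in electronic energy at B3LYP-D3(BJ)/def2-SVP in the gas phase, unless something else is named, and a barrier is counted from the minimum at the reactant end of the path. On the electronic measures: charges are IAO charges and bond orders are Wiberg bond orders in the IAO basis.

Where do the atoms of the three-membered ring stand at the start of the stretch, and what has the energy come to there? In the calculation, at 3% of the stretch of the path in which the bonds change the electronic energy at B3LYP-D3(BJ)/def2-SVP in the gas phase is 59.3 kcal/mol above the minimum at the reactant end of the path, with C3-N4 at 2.09 Å (bond order 0.14), C6-N4 at 1.43 Å (1.06).

The next thing to look at is the top of the path, with an eye on the same two distances from N4 to the two carbons. Close to the summit, at 24% of that stretch the energy is 71.9 kcal/mol, with C3-N4 at 1.84 Å (bond order 0.49), C6-N4 at 1.50 Å (0.87).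

How high is the summit itself? The computed path has a barrier of 72.0 kcal/mol in electronic energy above the minimum at the reactant end of the path at B3LYP-D3(BJ)/def2-SVP in the gas phase. A single-point energy on the same geometries yields a barrier of 69.7 kcal/mol in electronic energy above the minimum at the reactant end of the path at ωB97M-V/def2-TZVP//B3LYP-D3(BJ)/def2-SVP in the gas phase. Against that height, the blind forecast of 60.0 kcal/mol for the barrier in electronic energy above the minimum at the reactant end of the path at B3LYP-D3(BJ)/def2-SVP in the gas phase came out 12.0 kcal/mol too low.

Where on the path does the summit lie? The transition state comes at 23% of the stretch of the path in which the bonds change. As to its position, the blind forecast that the transition state would be late does not hold: judged by how far the bond changes have come, the transition state is early.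

Do the two bonds to N4 change one by one? C3-N4 is half changed at 27% of the stretch of the path in which the bonds change, and C6-N4 is half changed at 55% of that stretch. On the sequence: the blind forecast that C3-N4 would change before C6-N4 along the path holds: along the path C3-N4 changes before C6-N4.

One question is left, whether anything interrupts the way from summit to product. The forecast that the path would run in one stage holds: the path runs in one stage.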